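`[CH2:8]=[NH+:3][CH2-:9].CC(C)O[CH:1]=[C:6](C)C`

One group changes, and only one: the isopropoxy group on C1 of `C[C:6](C)=[CH:1]OC(C)C` becomes the cyclobutyl group on C1 of `C[C:6](C)=[CH:1]C1CCC1`. On the board, the atom bound to C1 is an oxygen in the isopropoxy member and a carbon of a four-membered ring in the cyclobutyl member. The rest of the alkene stays put: C1 carries one hydrogen, and C6, at the other end of the double bond, carries two methyl groups. Both alkenes meet the same dipole, `[CH2:8]=[NH+:3][CH2-:9]`, with its methylene ends C8 and C9 on either side of N3.

We write the isopropoxy member as `[CH2:8]=[NH+:3][CH2-:9].CC(C)O[CH:1]=[C:6](C)C>>CC(C)O[C@@H:1]1[CH2:9][NH:3][CH2:8][C:6]1(C)C` and the cyclobutyl member as `[CH2:8]=[NH+:3][CH2-:9].C[C:6](C)=[CH:1]C1CCC1>>C[C:6]1(C)[CH2:8][NH:3][CH2:9][C@@H:1]1C1CCC1`. In each, C8-C6 forms, C9-C1 forms, C6-C1 drops to a single bond, C8-N3 drops to a single bond, and a ring of five atoms closes. The changed group sits right on C1, an atom that gains a bond in the step. What does the swap do to the barrier? How far has each new bond come at the transition state, and does the bond at C1 stand apart from the one at C6? Where does the step end?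

Before we put up any energy, we agree on terms: the level is ωB97M-V/def2-TZVP//B3LYP-D3(BJ)/def2-SVP in the gas phase, the energies are given in electronic energy and a barrier is counted from the separated molecules, unless something else is named. Now the swap itself: from the isopropoxy member to the cyclobutyl member the barrier in electronic energy above the separated molecules at ωB97M-V/def2-TZVP//B3LYP-D3(BJ)/def2-SVP in the gas phase goes down by 1.3 kcal/mol, from 4.0 kcal/mol to 2.7 kcal/mol.

Next we look at each transition state. Its reacting atoms form a ring of five atoms, and in each member the shape is exo. For how far a bond has come we need a common measure, and by bond order is meant the Wiberg bond order in the IAO basis, at B3LYP-D3(BJ)/def2-SVP. We begin with C9-C1, the new bond at the carbon that carries the changed group, then hold it against C8-C6. Which of the two has come further in the isopropoxy member? At the transition state of the isopropoxy member, C8-C6 and C9-C1 are about equally far along. The cyclobutyl member now gets the same question on the same two bonds. C8-C6 and C9-C1 are about equally far along at the transition state of the cyclobutyl member. Where on the path do the saddle points sit? The transition state is early in both members. We set the two members next to each other, and the two members are about the same in the mean share of their change in bond order that the two forming bonds have made, the share of its change in bond order that C8-C6 has made, the share of its change in bond order that C9-C1 has made and the synchronicity, all at the transition state.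

Now the other end of the path. The isopropoxy member closes to `CC(C)O[C@@H:1]1[CH2:9][NH:3][CH2:8][C:6]1(C)C` and the cyclobutyl member to `C[C:6]1(C)[CH2:8][NH:3][CH2:9][C@@H:1]1C1CCC1`, each with N3 still bearing a hydrogen. Between these products and their starting molecules, the reaction energy in electronic energy between the separate, relaxed molecules of the two sides at ωB97M-V/def2-TZVP//B3LYP-D3(BJ)/def2-SVP in the gas phase for the cyclobutyl member, -71.5 kcal/mol, is lower than that for the isopropoxy member, -69.1 kcal/mol. Back at the board, we put up the barriers once again, and the barrier in electronic energy above the separated molecules at B3LYP-D3(BJ)/def2-SVP in the gas phase for the isopropoxy member, 1.7 kcal/mol, is higher than that for the cyclobutyl member, 0.4 kcal/mol.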